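Straight off the drawing, `c1ccc([C:6]#[N+:9][CH2-:8])cc1.C[C:4]#[C:2]c1ccoc1>>C[C:4]1=[C:2](c2ccoc2)[C:6](c2ccccc2)=[N:9][CH2:8]1`, the groups at the reacting atoms are these: a phenyl ring on C6, two hydrogens on C8, a methyl group on C4 and a furan ring on C2. As drawn, from left to right, this step is a 1,3-dipolar cycloaddition of a nitrile ylide to an alkyne.

The ylide `[CH2-:8][N+:9]#[C:6]c1ccccc1` is a chain of three heavy atoms, C6, N9 and C8. C6 carries the phenyl ring and is triply bonded to N9. N9 bears the formal plus charge and has just these two carbons as neighbours. C8 is the methylene end, with the formal minus charge. The alkyne `C[C:4]#[C:2]c1ccoc1` is internal: C2 and C4 are the two triply bonded carbons, and neither bears a hydrogen. The furan is joined to C2 through a ring carbon that is not a neighbour of the ring oxygen.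

Two bonds form, each between an end of the ylide and an end of the alkyne. C6-C2 forms, joining the phenyl-bearing carbon to the furan-bearing carbon. C8-C4 forms, joining the methylene carbon to the methyl-bearing carbon.

The product `C[C:4]1=[C:2](c2ccoc2)[C:6](c2ccccc2)=[N:9][CH2:8]1` is new in having a five-membered ring with one nitrogen, and it carries no formal charges. In that ring C2-C4 is a double bond, and the carbon-nitrogen bond at the phenyl-bearing carbon is a double bond too. Methyl, furan and phenyl stand on three adjacent ring carbons, C4, C2 and C6, and C8 is a ring methylene between C4 and N9.

One level throughout, B3LYP-D3(BJ)/def2-SVP, geometries and harmonic frequencies included; 298.15 K, ideal gases at 1 atm each; in this class two molecules meet at the saddle point; each barrier is taken from the separated molecules. A Gibbs free energy of activation adds to the electronic barrier the changes in zero-point energy, thermal enthalpy and, times minus the temperature, entropy. In free energy the barrier of this step reads 20.9 kcal/mol, in electronic energy 7.1 kcal/mol: they differ by the correction, +13.8 kcal/mol. At the saddle point the two partners travel and tumble as one body; the free motion that is lost shows in the entropy term, +13.3 kcal/mol by itself. 167 steps of the class are counted: their median correction is +12.6 kcal/mol, and four of five run from +11.6 kcal/mol to +13.7 kcal/mol; this step's correction lies over that range. An estimate for a further step of the class: its electronic barrier and 12.6 kcal/mol on top, give or take 1.1 kcal/mol; at least four counted steps in five bear that out. For this step the sum is 19.7 kcal/mol, the computed barrier 20.9 kcal/mol: a gap of 1.2 kcal/mol, outside the margin.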